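Start with what you can read straight off the drawing: `CC(=O)O/[CH:1]=[CH:9]/[CH:7]=[CH2:5].C[C:6](C(=O)C(F)(F)F)=[CH2:2]>>CC(=O)O[C@@H:1]1[CH:9]=[CH:7][CH2:5][C@@:6](C)(C(=O)C(F)(F)F)[CH2:2]1`. Look at the atoms that react. C1 carries an acetoxy group through its oxygen, and C5, at the other end of the four-carbon chain, is a bare methylene end. On the second molecule, C6 carries a methyl group and a trifluoroacetyl group, while C2 is a methylene end. The step drawn here, read from left to right, is a Diels-Alder reaction. What must change? C5-C6 forms and C1-C2 forms, two new bonds, so a six-membered ring closes. C7-C9 rises to a double bond, and C5-C7, C9-C1 and C6-C2 each drop to a single bond. Notice how the ends pair up: the methylene end C5 meets the substituted C6, and the acetoxy carbon C1 meets the methylene end C2. So in the ring, C2 stands between the two substituted carbons. The transition state on this path is exo, with trifluoroacetyl as the reference group, and s-cis.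

Now, what is the barrier of that saddle point? How high is it, and does one number serve for every level you might use? Where does the step end up? To quote any energy you need a setting. The setting, unless another is named: electronic energy, ωB97M-V/def2-TZVP//B3LYP-D3(BJ)/def2-SVP, the gas phase, with a barrier measured from the separated molecules. The climb to the saddle point comes out as a 19.3 kcal/mol barrier in electronic energy above the separated molecules at ωB97M-V/def2-TZVP//B3LYP-D3(BJ)/def2-SVP in the gas phase. Is that the whole answer? Keep the geometries and change the level. One set of structures, the saddle point and the minima on both sides as optimised at B3LYP-D3(BJ)/def2-SVP, gives a barrier in electronic energy above the separated molecules in the gas phase of 11.6 kcal/mol at B3LYP-D3(BJ)/def2-SVP, 16.9 kcal/mol at B3LYP-D3(BJ)/def2-TZVP, 18.7 kcal/mol at M06-2X/def2-TZVP and 19.3 kcal/mol at ωB97M-V/def2-TZVP. How far does each move from the geometry's own level? Set against B3LYP-D3(BJ)/def2-SVP, B3LYP-D3(BJ)/def2-TZVP//B3LYP-D3(BJ)/def2-SVP raises the barrier, counted from the separated molecules, by 5.3 kcal/mol; both barriers are in electronic energy in the gas phase. Likewise, set against B3LYP-D3(BJ)/def2-SVP, M06-2X/def2-TZVP//B3LYP-D3(BJ)/def2-SVP raises the barrier, counted from the separated molecules, by 7.1 kcal/mol; both barriers are in electronic energy in the gas phase.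

And where does the step lead? The path shows a reaction energy of -33.1 kcal/mol in electronic energy between the minima at the two ends of the path at B3LYP-D3(BJ)/def2-SVP in the gas phase. The step has a reaction energy of -38.4 kcal/mol in electronic energy between the minima at the two ends of the path at ωB97M-V/def2-TZVP//B3LYP-D3(BJ)/def2-SVP in the gas phase.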